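`C[C:5](Cl)=[C:8]=O.CC(C)[CH:2]=[O:1]`

Groups first. C5 of the ketene bears a methyl group and a second group, the one that varies: chlorine in the chloro member, an isopropyl group in the isopropyl member. Next to it stands C8, the central ketene carbon with its oxygen. The aldehyde has an isopropyl group on C2, which is double-bonded to O1.

Drawn out for the chloro member: `C[C:5](Cl)=[C:8]=O.CC(C)[CH:2]=[O:1]>>CC(C)[C@@H:2]1[C@@:5](C)(Cl)[C:8](=O)[O:1]1`. The isopropyl member starts from the ketene `C[C:5](=[C:8]=O)C(C)C` and keeps the aldehyde `CC(C)[CH:2]=[O:1]`. C5-C2 forms and C8-O1 forms, while C5-C8 drops to a single bond and C2-O1 drops to a single bond. The product `CC(C)[C@H]1OC(=O)[C@]1(C)Cl` holds a four-membered lactone ring. The varied group therefore sits directly on an atom that gains a bond.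

The forecaster reasoned that the rate would depend on how electrophilic C8 is and on what the group on C5 does as the ring closes. It expected chlorine to pull electron density out of the cumulated system and make C8 a better acceptor for the aldehyde oxygen. It also expected the compact chloro group to avoid repulsion with the isopropyl group on C2. The forecaster thought an isopropyl group would push electron density in and meet that repulsion in the closing ring. The forecaster concluded that the chloro member would have the lower barrier and put a figure on the gap.

One convention for all the energies here: barriers are counted from the separated molecules; unless something else is named they are given in electronic energy, in the gas phase, at ωB97M-V/def2-TZVP//B3LYP-D3(BJ)/def2-SVP. On the order of the two members, the blind forecast that the chloro member would have the lower barrier holds: the barrier in electronic energy above the separated molecules at ωB97M-V/def2-TZVP//B3LYP-D3(BJ)/def2-SVP in the gas phase for the isopropyl member, 24.7 kcal/mol, is higher than that for the chloro member, 19.9 kcal/mol. The blind forecast of 4.0 kcal/mol for the gap by which the chloro member would lie below the other, both barriers taken in electronic energy above the separated molecules at ωB97M-V/def2-TZVP//B3LYP-D3(BJ)/def2-SVP in the gas phase, came out 0.8 kcal/mol too small, which counts as a hit. Going from chloro to isopropyl, the barrier in electronic energy above the separated molecules at ωB97M-V/def2-TZVP//B3LYP-D3(BJ)/def2-SVP in the gas phase of the isopropyl member lies 4.8 kcal/mol above that of the chloro member.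

Now the transition states, with one convention to note: the charges are IAO charges and the bond orders are of Wiberg's kind, in the IAO basis, at B3LYP-D3(BJ)/def2-SVP. The transition state is early in both members. The varied group stands on C5, so its charge is the next thing to ask about. Here the charge on C5 at the transition state of the chloro member, -0.16 e, is more negative than that at the transition state of the isopropyl member, -0.13 e. On O1, the atom that bonds to C8, the charge on O1 at the transition state of the isopropyl member, -0.44 e, is more negative than that at the transition state of the chloro member, -0.40 e. Turning to the new bonds and the other two ring atoms, the two members are about the same in the mean share of their change in bond order that the two forming bonds have made, the charge on C8 and the charge on C2, all at the transition state. How evenly the bonds change is a separate question: the synchronicity at the transition state of the isopropyl member, 0.93, is larger than that at the transition state of the chloro member, 0.83.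

At the product end of the step, the reaction energy in electronic energy between the separate, relaxed molecules of the two sides at ωB97M-V/def2-TZVP//B3LYP-D3(BJ)/def2-SVP in the gas phase for the chloro member, -39.7 kcal/mol, is lower than that for the isopropyl member, -36.5 kcal/mol. Last, the same pair of barriers at a second level: the barrier in electronic energy above the separated molecules at B3LYP-D3(BJ)/def2-SVP in the gas phase for the isopropyl member, 21.4 kcal/mol, is higher than that for the chloro member, 16.5 kcal/mol.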